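How far can the median of a class stand in for one of its members? A sceptic wants to see the case, the class and the count in turn.

What has to be known of the case is its structure. The reactant is `[H]/N=[C:7]([C:8](=C)C)/[CH:4]=[CH:1]/N`, the product `C=[C:8](C)[CH:1](N)[CH:4]=[C:7]=N`. In the reactant, C7 carries the imine nitrogen and is bonded to C8, the substituted carbon of an isopropenyl group, and to C4. C4 is doubly bonded to C1, and C1 bears the amino group. In the product, C8 sits on C1. So C8-C1 forms and C7-C8 breaks: the isopropenyl group moves from one end of the three-carbon chain to the other. As drawn, C4-C1 drops to a single bond and C7-C4 rises to a double bond, which leaves C7 doubly bonded on both sides. The reacting atoms C1, C4, C7 and C8 form a ring of four atoms at the transition state.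

What is the class, and over which reactions are its numbers counted? What makes these reactions one class: C8-C1 forms, C7-C8 breaks, and C7-C4 and C4-C1 change their bond order; one reactant molecule; the RGD1 data set, computed anew at B3LYP-D3(BJ)/def2-SVP. Nothing else is shared by rule. The numbers of the class are counted over 55 of the reactions of this class from the RGD1 data set that we have computed anew, each with a path of our own that joins its two ends.

Geometry is asked about next. How long are the two bonds where the class has its saddle points? For the forming bond the count yields a median C8-C1 length of 1.96 Å at the transition states of the class, with a 10th-percentile C8-C1 length of 1.73 Å. For the breaking bond there is a 90th-percentile C7-C8 length of 2.33 Å. What does that say for the present case, taken out of the count? For the forming bond, the class card's estimate of 1.97 Å for C8-C1 at the transition state, made without this reaction, came out 0.01 Å too long. For the breaking bond, the class card's estimate of 1.96 Å for C7-C8 at the transition state, made without this reaction, came out 0.06 Å too long. The optimised saddle point itself has lengths of 1.96 Å for C8-C1 and 1.90 Å for C7-C8 at the transition state. On its place along the path, the transition state is central.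

Now the energies, and with them a convention: barriers are counted from the minimum at the reactant end of the path; unless something else is named they are given in electronic energy, in the gas phase, at ωB97M-V/def2-TZVP//B3LYP-D3(BJ)/def2-SVP. Where does the class sit? Its anchor is a median barrier of the class of 66.0 kcal/mol in electronic energy above the minimum at the reactant end of the path. How wide is the spread around it? At one side stands a 10th-percentile barrier of the class of 47.8 kcal/mol. At the other side stands a 90th-percentile barrier of the class of 89.3 kcal/mol.

What does the card say for this reaction, and how did that turn out? Here the class card's estimate of 65.7 kcal/mol for the barrier in electronic energy above the minimum at the reactant end of the path at ωB97M-V/def2-TZVP//B3LYP-D3(BJ)/def2-SVP in the gas phase, made without this reaction, came out 12.5 kcal/mol too low. What does such an estimate miss by over the whole count? The answer is a mean absolute error of 13.1 kcal/mol for the card's own estimate of the barrier in electronic energy (the median of the other members), each member left out in turn.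

What remains is the case's own energies. Between the two ends of the path the calculation finds a reaction energy of 15.6 kcal/mol in electronic energy between the minima at the two ends of the path at ωB97M-V/def2-TZVP//B3LYP-D3(BJ)/def2-SVP in the gas phase. The climb to the four-atom ring comes out as a barrier of 78.2 kcal/mol in electronic energy above the minimum at the reactant end of the path at ωB97M-V/def2-TZVP//B3LYP-D3(BJ)/def2-SVP in the gas phase.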